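`COC[C:3]1=[CH:1][CH:4]=[CH:7][S:6][C:9]1(C)C`

The ring of the reactant has six members, one of them sulfur. S6 is bonded to C9, a saturated ring carbon that carries two methyl groups. The other ring neighbour of C9 is C3, which carries the methoxymethyl group and is doubly bonded to C1. C1 is joined to C4, C4 is doubly bonded to C7, and C7 is bonded to S6. The step as drawn is `COC[C:3]1=[CH:1][CH:4]=[CH:7][S:6][C:9]1(C)C>>COC[C:3](/[CH:1]=[CH:4]\[CH:7]=[S:6])=[C:9](C)C`. The step drawn here, read from left to right, is a six-electron ring opening of a 2H-thiopyran, in which the bond from sulfur to the saturated ring carbon breaks, to an open-chain thiocarbonyl compound with a cis middle double bond. S6-C9 breaks, S6-C7 rises to a double bond, C9-C3 rises to a double bond and C1-C4 rises to a double bond, while C3-C1 drops to a single bond and C4-C7 drops to a single bond.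

From these structures the forecaster reasoned that a carbon-sulfur sigma bond was worth clearly more than the pi component of a thiocarbonyl. The forecaster argued that poor overlap between carbon and the larger sulfur would leave that pi component weak. Extended conjugation and the new tetrasubstituted alkene should repay part of the cost. The forecaster judged thioaldehydes to be poor thermodynamic sinks. The open form should therefore sit above the ring. The forecaster reasoned that the barrier of an uphill step should exceed its reaction energy by a clear margin.

All the barriers discussed below belong to one and the same saddle point, and they differ in how the count is made. Unless the sentence names something else, read every energy as electronic energy at ωB97M-V/def2-TZVP on geometries from B3LYP-D3(BJ)/def2-SVP in the gas phase and every barrier as measured from the reactant at its lowest located minimum. For the ring opening, the calculation gives a barrier that comes to 32.6 kcal/mol in electronic energy above the reactant at its lowest located minimum at ωB97M-V/def2-TZVP//B3LYP-D3(BJ)/def2-SVP in the gas phase. The blind forecast of 27.0 kcal/mol for the barrier in electronic energy above the reactant at its lowest located minimum at ωB97M-V/def2-TZVP//B3LYP-D3(BJ)/def2-SVP in the gas phase came out 5.6 kcal/mol too low.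

The path itself offers a second starting point, with a barrier that comes to 32.6 kcal/mol in electronic energy above the minimum at the reactant end of the path at ωB97M-V/def2-TZVP//B3LYP-D3(BJ)/def2-SVP in the gas phase.

Next comes the level of theory. With the saddle point and the minima on both sides kept as optimised at B3LYP-D3(BJ)/def2-SVP, the barrier in electronic energy above the reactant at its lowest located minimum in the gas phase comes to 24.7 kcal/mol at B3LYP-D3(BJ)/def2-SVP, 30.7 kcal/mol at M06-2X/6-31G(d), 31.5 kcal/mol at M06-2X/def2-TZVP, 29.0 kcal/mol at PBE0-D3(BJ)/def2-SVP and 32.6 kcal/mol at ωB97M-V/def2-TZVP. Shift by shift, in electronic energy in the gas phase, the change from B3LYP-D3(BJ)/def2-SVP to M06-2X/6-31G(d)//B3LYP-D3(BJ)/def2-SVP raises the barrier, counted from the reactant at its lowest located minimum, by 6.0 kcal/mol. In the same way, in electronic energy in the gas phase, the change from B3LYP-D3(BJ)/def2-SVP to M06-2X/def2-TZVP//B3LYP-D3(BJ)/def2-SVP raises the barrier, counted from the reactant at its lowest located minimum, by 6.8 kcal/mol. Likewise, in electronic energy in the gas phase, the change from B3LYP-D3(BJ)/def2-SVP to PBE0-D3(BJ)/def2-SVP//B3LYP-D3(BJ)/def2-SVP raises the barrier, counted from the reactant at its lowest located minimum, by 4.3 kcal/mol.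

What remains is where the step leads, the open-chain product. The step has a 27.6 kcal/mol reaction energy in electronic energy between the minima at the two ends of the path at ωB97M-V/def2-TZVP//B3LYP-D3(BJ)/def2-SVP in the gas phase. It has a 21.7 kcal/mol reaction energy in electronic energy between the minima at the two ends of the path at B3LYP-D3(BJ)/def2-SVP in the gas phase. It also has a 22.6 kcal/mol reaction energy in electronic energy between the reactant and the product, each at its lowest located minimum at ωB97M-V/def2-TZVP//B3LYP-D3(BJ)/def2-SVP in the gas phase. The blind forecast of 12.0 kcal/mol for the reaction energy in electronic energy between the reactant and the product, each at its lowest located minimum at ωB97M-V/def2-TZVP//B3LYP-D3(BJ)/def2-SVP in the gas phase came out 10.6 kcal/mol too low.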